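`CC[NH+:8](CC)[BH3-:4].C[CH:3]=[O:2]`

Start with the drawing. N8 carries two ethyl groups, the hydrogen H8 and the boron B4, and B4 carries hydrogens, one of them H4. As drawn, N8 bears a formal plus charge and B4 a formal minus charge. The partner is acetaldehyde, with a methyl group on C3 and a double bond from C3 to O2. The reaction as drawn is `CC[NH+:8](CC)[BH3-:4].C[CH:3]=[O:2]>>CC[N:8](CC)[BH2:4].C[CH2:3][OH:2]`.

As drawn, from left to right, this step is a transfer of two hydrogens from an amine borane to a carbonyl group.

The forecaster reasoned that H4 would leave as a hydride for C3 while H8 would leave as a proton for O2. The two transfers should reinforce one another, with no charged intermediate needed. The forecaster expected the ethyl groups to make the hydrogens on boron readier to leave and H8 somewhat less acidic. The forecaster thought the methyl group on C3 would put the barrier slightly above that of the simplest aldehyde. The step should also need the carbonyl to come close and both hydrogens to move in concert. The forecaster reasoned that the new boron-nitrogen pi bond would make up for the lost dative bond. Turning a carbonyl into an alcohol should then leave the products clearly below the reactants.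

Now for the climb itself, where the level is ωB97M-V/def2-TZVP//B3LYP-D3(BJ)/def2-SVP in the gas phase and the energies are given in electronic energy, unless something else is named; a barrier is counted from the separated molecules. The calculation arrives at a barrier of 6.8 kcal/mol in electronic energy above the separated molecules at ωB97M-V/def2-TZVP//B3LYP-D3(BJ)/def2-SVP in the gas phase. The blind forecast of 21.0 kcal/mol for the barrier in electronic energy above the separated molecules at ωB97M-V/def2-TZVP//B3LYP-D3(BJ)/def2-SVP in the gas phase came out 14.2 kcal/mol too high.

The same saddle point can be quoted in other kinds of energy. Zero-point energy comes in with a barrier of 6.7 kcal/mol in electronic energy with zero-point energy above the separated molecules at ωB97M-V/def2-TZVP//B3LYP-D3(BJ)/def2-SVP in the gas phase. Enthalpy brings a barrier of 5.7 kcal/mol in enthalpy above the separated molecules at ωB97M-V/def2-TZVP//B3LYP-D3(BJ)/def2-SVP in the gas phase. Free energy brings a barrier of 19.1 kcal/mol in free energy (harmonic, 1 atm) above the separated molecules at ωB97M-V/def2-TZVP//B3LYP-D3(BJ)/def2-SVP in the gas phase. Treating the low modes differently gives a barrier of 19.5 kcal/mol in free energy (low modes after Grimme, 1 atm) above the separated molecules at ωB97M-V/def2-TZVP//B3LYP-D3(BJ)/def2-SVP in the gas phase.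

The standard state of a free energy for dissolved molecules is the fixed reference concentration, on the molar scale, at which every species is counted. On that footing the calculation has a barrier of 17.2 kcal/mol in free energy (harmonic, 1 M) above the separated molecules at ωB97M-V/def2-TZVP//B3LYP-D3(BJ)/def2-SVP in the gas phase. With the other treatment of the low modes it has a barrier of 17.6 kcal/mol in free energy (low modes after Grimme, 1 M) above the separated molecules at ωB97M-V/def2-TZVP//B3LYP-D3(BJ)/def2-SVP in the gas phase.

All of these count from the separated molecules. The chemist also reads a barrier of 16.7 kcal/mol in electronic energy above the complex of the two partners at ωB97M-V/def2-TZVP//B3LYP-D3(BJ)/def2-SVP in the gas phase. The same start yields a barrier of 18.0 kcal/mol in free energy (harmonic, 1 atm) above the complex of the two partners at ωB97M-V/def2-TZVP//B3LYP-D3(BJ)/def2-SVP in the gas phase.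

Where does the step lead? The path ends with a reaction energy of -13.7 kcal/mol in electronic energy between the minima at the two ends of the path at ωB97M-V/def2-TZVP//B3LYP-D3(BJ)/def2-SVP in the gas phase. Beside it stands a reaction energy of -13.1 kcal/mol in electronic energy between the minima at the two ends of the path at B3LYP-D3(BJ)/def2-SVP in the gas phase. The molecules apart show a reaction energy of -19.2 kcal/mol in electronic energy between the separate, relaxed molecules of the two sides at ωB97M-V/def2-TZVP//B3LYP-D3(BJ)/def2-SVP in the gas phase. The blind forecast of -20.0 kcal/mol for the reaction energy in electronic energy between the separate, relaxed molecules of the two sides at ωB97M-V/def2-TZVP//B3LYP-D3(BJ)/def2-SVP in the gas phase came out 0.8 kcal/mol too low, which counts as a hit.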